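Study notes on one step, straight from the drawing. The azide `C[N:3]=[N+:5]=[N-:9]` has a methyl group on N3, and its chain of three nitrogens ends at the bare N9. The other molecule, `CCS(=O)(=O)[C:4]#[N:7]`, has a cyano group, C4 triple-bonded to N7, and C4 is attached to the sulfur of an ethylsulfonyl group. The right-hand side is one molecule, `CCS(=O)(=O)[c:4]1[n:3](C)[n:5][n:9][n:7]1`, with a five-membered ring of four nitrogens and one carbon.

The step drawn here, read from left to right, is a 1,3-dipolar cycloaddition of an organic azide to a cyano group.

On the product side N3-C4 is a new bond, and N9-N7 is a new bond as well. These two bonds tie both ends of the azide chain to the two atoms of the cyano group, so a ring closes. The drawing breaks no bond outright. C4-N7, a triple bond on the left, stands on the right as a ring bond, and N5-N9, drawn double on the left, is also a ring bond on the right. The methyl-bearing N3 now sits directly on C4, the carbon with the ethylsulfonyl group, which puts those two groups on adjacent ring atoms. The azide is drawn with a formal positive charge on N5 and a formal negative charge on N9. The product is drawn with no formal charges.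

Geometries, harmonic frequencies and energies are all computed at B3LYP-D3(BJ)/def2-SVP in the gas phase; throughout this class two molecules become one; each reaction energy is the difference between the separate, relaxed molecules of the two sides: what the product side has, less what the reactant side has. This step's reaction energy: -43.7 kcal/mol in electronic energy, -39.4 kcal/mol with zero-point energy; the correction is +4.3 kcal/mol. Zero-point energy is what vibrations hold even at absolute zero, and the correction is its change from the reactant side to the product side; one molecule made from two has more vibrations than the two had together. For the 30,156 computed steps of whatever class in which two molecules become one, the largest with 28 non-hydrogen atoms, the corrections centre on a median of +4.5 kcal/mol, with four in five between +3.4 kcal/mol and +5.6 kcal/mol; a step of an unknown class can go by the rule by the count of molecules: add 4.5 kcal/mol to its electronic reaction energy, with a margin of 1.1 kcal/mol. That count is mostly of cycloadditions, though, and a whole class of any kind can lie outside its margin. In this one class 31 steps are counted: median correction +4.0 kcal/mol, four fifths of them between +3.8 kcal/mol and +4.3 kcal/mol; this step lies at the upper end of that range. For a further step of the class: add 4.0 kcal/mol to its electronic reaction energy to obtain the one with zero-point energy; margin 0.3 kcal/mol (how far that range reaches from its median: at least four in five of the counted steps stay within that margin); the margins told here describe the correction's spread, not the reaction energy's accuracy. Here the rule by the count of molecules yields -39.2 kcal/mol and the calculation -39.4 kcal/mol: a gap of 0.2 kcal/mol, inside that rule's margin of 1.1 kcal/mol. With the class's median instead, -43.7 kcal/mol plus 4.0 kcal/mol makes -39.7 kcal/mol, 0.3 kcal/mol away from the computed -39.4 kcal/mol, inside the class's margin of 0.3 kcal/mol; the nearer estimate is the one by the count of molecules.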